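`c1ccc(/[CH:4]=[CH:3]\[CH2:1][O:9][CH:7]=[CH2:6])nc1`

What does swapping the 2-pyridyl group on C4 for a cyanomethyl group do to the barrier of this rearrangement?

Let us begin with what the drawings show. The 2-pyridyl member is `c1ccc(/[CH:4]=[CH:3]\[CH2:1][O:9][CH:7]=[CH2:6])nc1` and the cyanomethyl member is `N#CC/[CH:4]=[CH:3]\[CH2:1][O:9][CH:7]=[CH2:6]`. In both, O9 links C7 to C1, C1 is joined to C3, and C3 carries a double bond to C4. That chain is the same in the two molecules; the only difference is the group on C4. In the 2-pyridyl member a ring carbon is bonded directly to C4. In the cyanomethyl member a methylene carbon stands between C4 and the cyano group. The change therefore sits on an atom that gains a bond: C6-C4 forms and O9-C1 breaks. C7-O9 and C1-C3 each rise to a double bond, and C6-C7 and C3-C4 each drop to a single bond.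

The forecaster reasoned that the ring would be conjugated with the C3-C4 double bond in the reactant, and that this would lower the starting point. It reasoned that C4 would turn tetrahedral in the transition state, and that this conjugation would be largely lost there. The forecaster pictured the cyanomethyl group as a small saturated arm; it thought the cyano group too remote to conjugate with the reacting atoms. The forecaster concluded that the cyanomethyl member should have the lower barrier, and it guessed a size for the gap.

What follows is electronic energy at ωB97M-V/def2-TZVP on geometries from B3LYP-D3(BJ)/def2-SVP in the gas phase wherever nothing else is named, with each barrier counted from the reactant at its lowest located minimum. The blind forecast that the cyanomethyl member would have the lower barrier holds: the barrier in electronic energy above the reactant at its lowest located minimum at ωB97M-V/def2-TZVP//B3LYP-D3(BJ)/def2-SVP in the gas phase for the 2-pyridyl member, 36.2 kcal/mol, is higher than that for the cyanomethyl member, 33.3 kcal/mol. As for the size of the gap, the blind forecast of 2.5 kcal/mol for the gap by which the cyanomethyl member would lie below the other, both barriers taken in electronic energy above the reactant at its lowest located minimum at ωB97M-V/def2-TZVP//B3LYP-D3(BJ)/def2-SVP in the gas phase, came out 0.4 kcal/mol too small, which counts as a hit. Read from one member to the other, the barrier in electronic energy above the reactant at its lowest located minimum at ωB97M-V/def2-TZVP//B3LYP-D3(BJ)/def2-SVP in the gas phase of the 2-pyridyl member lies 2.9 kcal/mol above that of the cyanomethyl member.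

Now to the transition state of each member. In both, the reacting atoms form a ring of six atoms, a chair. The bond orders are of Wiberg's kind, in the IAO basis and the charges are IAO charges, at B3LYP-D3(BJ)/def2-SVP. The group stands on C4. The bond to ask about next is C6-C4, and beside it O9-C1. At the transition state of the 2-pyridyl member, O9-C1 is further along than C6-C4, and at the transition state of the cyanomethyl member, C6-C4 is less advanced than O9-C1. Set side by side, the two members are about the same in the share of its change in bond order that C6-C4 has made, the share of its change in bond order that O9-C1 has made, the charge on C6, the charge on O9 and the charge on C1, all at the transition state. At the atom that bears the group, the calculation has -0.09 e on C4 at the transition state of the 2-pyridyl member beside -0.07 e on C4 at the transition state of the cyanomethyl member. Along the path from reactant to product, the transition state is central in both members.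

Where does the step end? Each member arrives at an aldehyde with a vinyl group on C4, `C=C[C@H](CC=O)c1ccccn1` and `C=C[C@@H](CC#N)CC=O`. For the energy of the whole step, the reaction energy in electronic energy between the separate, relaxed molecules of the two sides at ωB97M-V/def2-TZVP//B3LYP-D3(BJ)/def2-SVP in the gas phase for the 2-pyridyl member, -13.2 kcal/mol, is higher than that for the cyanomethyl member, -19.7 kcal/mol. To close, the barrier in electronic energy above the reactant at its lowest located minimum at B3LYP-D3(BJ)/def2-SVP in the gas phase for the cyanomethyl member, 27.8 kcal/mol, is lower than that for the 2-pyridyl member, 30.1 kcal/mol.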